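`F[B:8](F)[CH2:3]/[CH:1]=[CH:6]/c1ccc(Cl)cc1`

I start with what sits on the reacting atoms. Boron B8 carries two fluorine atoms and one carbon, the methylene carbon C3. C3 is joined to C1. C1 is double-bonded to C6. C6 bears a hydrogen and a benzene ring with a chlorine para to the chain.

The step as drawn: `F[B:8](F)[CH2:3]/[CH:1]=[CH:6]/c1ccc(Cl)cc1>>F[B:8](F)[C@@H:6](c1ccc(Cl)cc1)[CH:1]=[CH2:3]`.

As drawn, from left to right, this step is a 1,3-borotropic shift of an allylboron compound.

I read the changes off the drawing. B8-C6 forms. B8-C3 breaks. C1-C6 drops to a single bond. C3-C1 rises to a double bond. On the right, C6 bears boron, the ring and a hydrogen, and C3 is a terminal methylene.

Now the expectations. The forecaster reasoned that the empty orbital on boron would engage the alkene and let boron glide across the chain. It reasoned that no intermediate would be needed. One transition state and one stage should appear. The forecaster argued that the fluorine lone pairs would dampen the grip of boron and raise the barrier. It expected the chloroaryl ring to stabilise partial charge at C6 and pull the other way. The forecaster reasoned that the product would lose the conjugation of alkene and ring, and that the step would be uphill. That should push the transition state toward the product side. The forecaster concluded that the symmetry of the cyclic array would offset this and that the transition state would sit midway. It expected the two boron-carbon bonds to change together, with neither leading. The forecaster judged that the balance of fluorine reluctance and aryl help would fix the barrier.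

Now I need terms for the path: barriers are counted from the minimum at the reactant end of the path; unless something else is named they are given in electronic energy, in the gas phase, at B3LYP-D3(BJ)/def2-SVP. I also want bond orders. Charges are IAO charges and bond orders are Wiberg bond orders in the IAO basis.

I start with B8-C6 and B8-C3: at 3% of the stretch of the path in which the bonds change the electronic energy at B3LYP-D3(BJ)/def2-SVP in the gas phase is 12.4 kcal/mol above the minimum at the reactant end of the path, with B8-C6 at 2.51 Å (bond order 0.09), B8-C3 at 1.57 Å (0.93).

How many stages does the path have? The blind forecast that the path would run in one stage holds: the path runs in one stage.

Where does the transition state lie? The transition state lies at 56% of the stretch of the path in which the bonds change. The blind forecast that the transition state would be central holds: judged by how far the bond changes have come at the transition state, 53% on average (under 40% early, over 60% late), the transition state is central; the per cent of the stretch says where it lies on the way, which is another measure.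

Do B8-C6 and B8-C3 move as one? B8-C6 reaches half of its change at 52% of the stretch of the path in which the bonds change, and B8-C3 reaches half of its change at 56% of that stretch. The blind forecast that the two bonds would change together along the path is left without a verdict here.

How high is the summit? The calculation gives a barrier of 31.6 kcal/mol in electronic energy above the minimum at the reactant end of the path at ωB97M-V/def2-TZVP//B3LYP-D3(BJ)/def2-SVP in the gas phase. The path itself carries a barrier of 32.8 kcal/mol in electronic energy above the minimum at the reactant end of the path at B3LYP-D3(BJ)/def2-SVP in the gas phase. The blind forecast of 22.0 kcal/mol for the barrier in electronic energy above the minimum at the reactant end of the path at B3LYP-D3(BJ)/def2-SVP in the gas phase came out 10.8 kcal/mol too low.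

I go back to B8-C6 and B8-C3: at 99% of the stretch of the path in which the bonds change the electronic energy at B3LYP-D3(BJ)/def2-SVP in the gas phase is 14.9 kcal/mol above the minimum at the reactant end of the path, with B8-C6 at 1.57 Å (bond order 0.90), B8-C3 at 2.52 Å (0.09).

The point at 99% of that stretch is not the path's end: its energy stands 8.3 kcal/mol above the minimum at the product end of the path. The step has a reaction energy of 6.6 kcal/mol in electronic energy between the minima at the two ends of the path at B3LYP-D3(BJ)/def2-SVP in the gas phase.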